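`C[CH2:4][OH:7].C1COC(C[CH:9]=[O:8])O1>>C[CH:4]=[O:7].C1COC(C[CH2:9][OH:8])O1`

`C[CH2:4][OH:7].c1coc(C[CH:9]=[O:8])c1>>C[CH:4]=[O:7].c1coc(C[CH2:9][OH:8])c1`

One class holds both reactions shown: taken from left to right as drawn, either one is an uncatalysed transfer of two hydrogens from an alcohol to a carbonyl group.

The 1,3-dioxolan-2-yl member and the 2-furyl member share one half of the drawing: ethanol stands on the left-hand side and acetaldehyde on the right-hand side. Ethanol's reacting carbon is C4, with its oxygen O7. The other molecule on the left-hand side of each member is an aldehyde, with carbonyl carbon C9 and carbonyl oxygen O8. On the right-hand side of each member, that aldehyde is drawn as a primary alcohol. Both reactions make the same bond changes. The right-hand side has the new bonds H4-C9 and H7-O8. The bonds H4-C4 and O7-H7 are gone. C4-O7 rises to a double bond, and C9-O8 drops to a single bond.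

The one group that is changed hangs on the methylene next to C9. In the 1,3-dioxolan-2-yl member it is a saturated five-membered ring, joined through the ring carbon that lies between its two oxygens. In the 2-furyl member it is a furan ring, joined through a carbon next to the ring oxygen. On both sides of both reactions the group stands further off from the reacting atoms, with that methylene between it and C9.

Gas phase and electronic energy are common to the four reaction energies; structures are not part of the comparison: reactants and products are those optimised at B3LYP-D3(BJ)/def2-SVP for both levels; a difference of 1.0 kcal/mol or less is too close to call; above that, the lower reaction energy is the more negative or less positive one; either member's reaction energy is a difference between the separate, relaxed molecules of the two sides: right-hand side less left-hand side.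

At B3LYP-D3(BJ)/def2-SVP the reaction energy of the 1,3-dioxolan-2-yl member is -4.6 kcal/mol and that of the 2-furyl member -3.3 kcal/mol: the 1,3-dioxolan-2-yl member is lower in reaction energy by 1.3 kcal/mol.

At B3LYP-D3(BJ)/def2-TZVP the 1,3-dioxolan-2-yl member shows a reaction energy of -3.6 kcal/mol, the 2-furyl member one of -3.1 kcal/mol; with a difference of 0.5 kcal/mol no lower member is named.

The difference, the 2-furyl member's reaction energy less the 1,3-dioxolan-2-yl member's, is what a formal exchange would cost or give: the 2-furyl member's reaction forwards together with the 1,3-dioxolan-2-yl member's backwards.

As the level changes, the 1,3-dioxolan-2-yl member's reaction energy shifts by +1.0 kcal/mol, the 2-furyl member's by +0.2 kcal/mol; the difference reads +1.3 kcal/mol at B3LYP-D3(BJ)/def2-SVP and +0.5 kcal/mol at B3LYP-D3(BJ)/def2-TZVP and so changes by 0.8 kcal/mol.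

From 225 reactions of this class 249 pairs were formed and counted: the median shift of a reaction energy is 1.0 kcal/mol in size, the median change of a difference 0.4 kcal/mol; eight in ten differences change by 0.8 kcal/mol or less; for the 157 pairs that can be ranked at B3LYP-D3(BJ)/def2-SVP, the ranking at B3LYP-D3(BJ)/def2-TZVP is the same in 146, reversed in none and too close to call in 11; this pair was itself counted.

If a further pair from the class is to be judged, take the difference as it stands at B3LYP-D3(BJ)/def2-SVP and use that value at B3LYP-D3(BJ)/def2-TZVP: eight pairs out of ten stay within 0.8 kcal/mol; the lower member stays the lower in 146 of 157 pairs that can be ranked; single reaction energies are shifted at least twice as much, 1.0 kcal/mol against 0.4 kcal/mol in the median; the accuracy of either level is not what these counts test.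

The rule, applied to this pair, misses by 0.8 kcal/mol, within the 0.8 kcal/mol allowed; and a ranking is possible at B3LYP-D3(BJ)/def2-SVP (the 1,3-dioxolan-2-yl member lower) but not at B3LYP-D3(BJ)/def2-TZVP.

How often such an estimate holds was counted on some computed cases of the class; for further cases it may hold less often.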